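Look at the ring of atoms in which the bonds change: at the saddle point the reacting atoms form a ring of six. Where do they come from? Take the reactant `O=[c:8]1[o:4][cH:1][n:6][n:2]1[CH3:9]` and walk around it. C8 carries an exocyclic oxygen and is bonded to O4 and to N2. O4 is joined to C1, C1 to N6, N6 to N2, and N2 bears the methyl carbon C9. That makes a five-membered heterocycle with one methyl group hanging on nitrogen.

Now read the product, `O=[C:8](/[N:2]=[N:6]\[CH:1]=[O:4])[CH3:9]`. What has happened to the methyl group? It has moved: C9-N2 breaks and C9-C8 forms, so the methyl carbon leaves nitrogen and arrives on the neighbouring carbonyl carbon. In the same step O4-C8 breaks, and the heterocycle opens to a chain. The chain has an acetyl group at one end, a formyl group at the other, and the two nitrogen atoms between them.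

You now have the step, and the energies need a convention: barriers are counted from the minimum at the reactant end of the path; unless something else is named they are given in electronic energy, in the gas phase, at B3LYP-D3(BJ)/def2-SVP. The saddle point and the minima on both sides of it were optimised there, and every other level is a single point on those geometries.

Three questions stay open. How high is the barrier for this methyl shift with ring opening? How much does the number move when the level changes? And what does the open chain cost against the heterocycle?

Take the barriers to begin with: on the geometries optimised at B3LYP-D3(BJ)/def2-SVP, the saddle point's and those of the minima on both sides, the barrier in electronic energy above the minimum at the reactant end of the path in the gas phase comes to 82.6 kcal/mol at B3LYP/def2-SVP, 84.4 kcal/mol at M06-2X/def2-TZVP and 81.7 kcal/mol at B3LYP-D3(BJ)/def2-SVP.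

What about the two ends of the path? At the geometry's own level the calculation gives a reaction energy of 42.9 kcal/mol in electronic energy between the minima at the two ends of the path at B3LYP-D3(BJ)/def2-SVP in the gas phase. With the same functional and basis set but the other treatment, it gives a reaction energy of 43.0 kcal/mol in electronic energy between the minima at the two ends of the path at B3LYP/def2-SVP//B3LYP-D3(BJ)/def2-SVP in the gas phase. With the second functional and its basis set it gives a reaction energy of 43.8 kcal/mol in electronic energy between the minima at the two ends of the path at M06-2X/def2-TZVP//B3LYP-D3(BJ)/def2-SVP in the gas phase.

Now set each barrier against the one at the geometry's own level, in the same order. For the first of the two, going from B3LYP-D3(BJ)/def2-SVP to B3LYP/def2-SVP//B3LYP-D3(BJ)/def2-SVP, in electronic energy in the gas phase, moves the barrier, counted from the minimum at the reactant end of the path, by 0.9 kcal/mol, which counts as about the same. For the second, going from B3LYP-D3(BJ)/def2-SVP to M06-2X/def2-TZVP//B3LYP-D3(BJ)/def2-SVP, in electronic energy in the gas phase, raises the barrier, counted from the minimum at the reactant end of the path, by 2.7 kcal/mol.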